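`C[C:1]#[N+:6][O-:5].C[C:9]1=[CH:8]CCCC1=O>>C[C:1]1=[N:6][O:5][C@H:8]2CCCC(=O)[C@@:9]12C`

`C[C:1]#[N+:6][O-:5].CO[C:9]1=[CH:8]CCCC1=O>>CO[C@@:9]12C(=O)CCC[C@@H:8]1[O:5][N:6]=[C:1]2C`

The pair shown is made of two reactions of a single class: from left to right as drawn, a 1,3-dipolar cycloaddition of a nitrile oxide to an alkene each time.

Both the methyl member and the methoxy member have on the left-hand side the same nitrile oxide, the chain C1-N6-O5 with a methyl group on C1, a formal positive charge on N6 and a formal negative charge on O5. The second molecule on that side is, in each case, a six-membered ring that holds a ketone carbonyl and the double bond C9-C8, with C9 bonded to the carbonyl carbon and C8 carrying one hydrogen. The right-hand side of each member is a single molecule. Two bonds are new there: C1-C9 forms and O5-C8 forms, and they close a five-membered ring of C1, N6, O5, C8 and C9, fused to the six-membered ring along C9-C8. C9-C8 drops to a single bond, C1-N6 is drawn triple on the left and double on the right, and the formal charges on N6 and O5 are gone. The one group that is changed stands on C9: a methyl group in the methyl member, a methoxy group, bonded through its oxygen, in the methoxy member. It is directly on an atom whose bonds change, on both sides: on the left on an alkene carbon, on the right on the ring-fusion carbon, which carries C1, C8, the carbonyl carbon and this group.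

Neither the kind of energy nor the medium changes: each number is an electronic reaction energy in the gas phase; both reaction energies are defined alike: the difference between the separate, relaxed molecules of the two sides, with the left-hand side subtracted; lower means further towards the negative; at 1.0 kcal/mol or less apart, two reaction energies are too close to call; at neither level is a structure relaxed again: reactants and products stand as optimised at B3LYP-D3(BJ)/def2-SVP.

The methyl member's reaction energy at B3LYP-D3(BJ)/def2-SVP amounts to -36.8 kcal/mol, the methoxy member's to -34.6 kcal/mol; the two differ by 2.2 kcal/mol, with the methyl member the lower.

At B3LYP-D3(BJ)/def2-TZVP, -32.2 kcal/mol is computed as the reaction energy of the methyl member, -30.0 kcal/mol as that of the methoxy member; the methyl member's reaction energy is the lower of the two, by 2.2 kcal/mol.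

The difference, the methoxy member's reaction energy less the methyl member's, is what a formal exchange would cost or give: the methoxy member's reaction forwards together with the methyl member's backwards.

From B3LYP-D3(BJ)/def2-SVP to B3LYP-D3(BJ)/def2-TZVP, +4.6 kcal/mol is the shift of the methyl member's reaction energy and +4.6 kcal/mol that of the methoxy member's: the difference stays at +2.2 kcal/mol, the same to the tenth.

Within the class (865 counted pairs from 961 reactions), by size, reaction energies shift by 4.4 kcal/mol in the median and differences change by 0.5 kcal/mol; eight in ten differences change by no more than 0.9 kcal/mol; ranking is possible at B3LYP-D3(BJ)/def2-SVP for 624 pairs: at B3LYP-D3(BJ)/def2-TZVP the ranking comes out the same in 541, opposite in none, too close to call in 83; this pair is part of that count.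

If a further pair from the class is to be judged, no correction is applied: the difference at B3LYP-D3(BJ)/def2-SVP is taken over at B3LYP-D3(BJ)/def2-TZVP, and eight times out of ten that misses by 0.9 kcal/mol or less; of the 624 ranked pairs the ranking survives in 541; the 0.5 kcal/mol of a difference compares with 4.4 kcal/mol for a reaction energy on its own: at least double; what is measured is the change of level, not the error of either level.

In this pair the difference is the same to the tenth at both settings, within the rule's 0.9 kcal/mol; the ranking is the same both times: the methyl member lies lower at B3LYP-D3(BJ)/def2-SVP and at B3LYP-D3(BJ)/def2-TZVP.

How often such an estimate holds was counted on some computed cases of the class; for further cases it may hold less often.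

B3LYP-D3(BJ)/def2-TZVP puts the reaction energies too high: on the same geometries ωB97M-V/def2-TZVP gives -44.2 kcal/mol for the methyl member and -42.2 kcal/mol for the methoxy member.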